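What could the forecaster see? It could see the structures, the bonds that change, the level and the medium; it could see none of the calculated numbers. The reaction as drawn is `O=c1o[cH:1][cH:4][cH:7][cH:3]1.Brc1ccc([CH:9]=[CH2:8])cc1>>O=C1O[C@@H:1]2[CH:4]=[CH:7][C@H:3]1[C@@H:9](c1ccc(Br)cc1)[CH2:8]2`. As drawn, from left to right, this step is a Diels-Alder reaction of a 2-pyrone with an alkene. Partner A is `O=c1[cH:3][cH:7][cH:4][cH:1]o1`, which bears C1, C3, C4 and C7, and partner B is `[CH2:8]=[CH:9]c1ccc(Br)cc1`, which bears C8 and C9. The drawing settles a few things. C1 carries the ring oxygen and C3 stands next to the carbonyl carbon. C9 carries the bromoaryl ring and C8 is the methylene end. Two bonds form, C1-C8 and C3-C9, while C7-C4 rises to a double bond and C9-C8 drops to a single bond.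

The drawing leaves open how the two new bonds share the work. The forecaster mistakenly reasoned that the ring oxygen would make C1 the electron-rich end of the diene, and that the carbonyl would make C3 the electron-poor end; in fact these groups make C3 the electron-rich end and C1 the electron-poor one. It reasoned that the bare methylene C8 would be the most nucleophilic carbon of the alkene. It thought that the benzylic C9 could carry any developing charge onto the bromoaryl ring. Pairing C1 with C8 and C3 with C9 should therefore put the bond to the methylene in front, so C1-C8 was expected to be clearly the shorter bond at the transition state. The forecaster argued that the conjugation through the lactone would have to be given up. It judged that a simple aryl alkene would be only a moderate partner. The forecaster concluded that the remote bromine would be too far away to change much. The forecaster expected a central transition state, because bond formation would be advanced at one end and only beginning at the other.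

Each of these claims needs a number. First, is there a genuine saddle point to talk about? The optimised structure has a single imaginary frequency of 553i cm-1. How long is the bond at the benzylic carbon there? The geometry shows C3-C9 at 2.50 Å at the transition state. The forecast of 2.60 Å for C3-C9 is 0.10 Å longer than the calculated value and counts as a hit. And the bond at the methylene end? Next comes C1-C8 at 1.99 Å. The forecast of 2.15 Å for C1-C8 is 0.16 Å longer than the calculated value.

Lengths are one measure, and a sceptic wants a second. The bond orders are of Wiberg's kind, in the IAO basis and the charges are IAO charges, at B3LYP-D3(BJ)/def2-SVP. How far have the bonds come at the saddle point? The two new bonds carry a bond order of 0.25 for C3-C9 at the transition state and a bond order of 0.51 for C1-C8. The two forming bonds have made 39% of their change in bond order on average. The blind forecast that the transition state would be central does not hold: this is an early transition state.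

Now the energies, and one convention comes first: the level is ωB97M-V/def2-TZVP//B3LYP-D3(BJ)/def2-SVP in the gas phase and the energies are given in electronic energy, unless something else is named; a barrier is counted from the separated molecules. Which pair of frontier orbitals stands closer across the two partners? The gap from the HOMO of partner A to the LUMO of partner B at B3LYP-D3(BJ)/def2-SVP, 5.3 eV, is larger than the gap from the HOMO of partner B to the LUMO of partner A at B3LYP-D3(BJ)/def2-SVP, 4.4 eV. Does charge actually move between them? At the saddle point, partner A has taken up 0.06 e of charge at the transition state. What does it cost to bring the two molecules into that geometry? The electronic distortion energy of partner A at B3LYP-D3(BJ)/def2-SVP in the gas phase, 22.6 kcal/mol, is larger than that of partner B, 10.6 kcal/mol. Set against this stands an electronic interaction energy of -19.6 kcal/mol between the two distorted partners at the transition state at B3LYP-D3(BJ)/def2-SVP in the gas phase. And the far end of the path? The calculation gives a reaction energy of -28.9 kcal/mol in electronic energy between the separate, relaxed molecules of the two sides at ωB97M-V/def2-TZVP//B3LYP-D3(BJ)/def2-SVP in the gas phase.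

That leaves the height of the barrier, and the question of how much it depends on the method. With the saddle point and the minima on both sides kept as optimised at B3LYP-D3(BJ)/def2-SVP, the barrier in electronic energy above the separated molecules in the gas phase comes to 13.5 kcal/mol at B3LYP-D3(BJ)/def2-SVP, 24.0 kcal/mol at B3LYP/6-31G(d), 13.0 kcal/mol at B3LYP-D3(BJ)/6-31G(d), 10.5 kcal/mol at PBE0-D3(BJ)/def2-SVP and 18.2 kcal/mol at ωB97M-V/def2-TZVP. The blind forecast of 22.0 kcal/mol for the barrier in electronic energy above the separated molecules at ωB97M-V/def2-TZVP//B3LYP-D3(BJ)/def2-SVP in the gas phase lies 3.8 kcal/mol over the calculated value.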